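Here is the step I have to run: `COC(=O)[C:6](/[CH:8]=[N:7]/C1OCCO1)=[N+:2]=[N-:3]>>COC(=O)[c:6]1[cH:8][n:7](C2OCCO2)[n:3][n:2]1`.

N7-N3 is the bond to make. It forms and closes the ring. Nothing drawn has to break outright. N7-C8 drops to a single bond. C8-C6 rises to a double bond, and C6-N2 drops to a single bond. N7 is the imine nitrogen, and N3 is the end of the diazo group. The ester group stays on C6, and the ring with two oxygens stays on N7. The product has a five-membered ring with three nitrogens and two carbons.

The step drawn here, read from left to right, is a ring closure of an alpha-diazoimine to a 1,2,3-triazole.

How high is the saddle point between the two ends? And which number do I call the barrier, with the kind of energy, the level and the medium all open? I fix a reference before I touch any number. Barriers are counted from the reactant at its lowest located minimum; unless something else is named they are given in electronic energy, in the gas phase, at ωB97M-V/def2-TZVP//B3LYP-D3(BJ)/def2-SVP. I start from a barrier of 10.2 kcal/mol in electronic energy above the reactant at its lowest located minimum at ωB97M-V/def2-TZVP//B3LYP-D3(BJ)/def2-SVP in the gas phase.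

Now I go through the kinds of energy, one at a time. Zero-point energy comes in next, and I write down a barrier of 9.9 kcal/mol in electronic energy with zero-point energy above the reactant at its lowest located minimum at ωB97M-V/def2-TZVP//B3LYP-D3(BJ)/def2-SVP in the gas phase. Enthalpy is the next kind, and the calculation has a barrier of 9.4 kcal/mol in enthalpy above the reactant at its lowest located minimum at ωB97M-V/def2-TZVP//B3LYP-D3(BJ)/def2-SVP in the gas phase.

The free energy of activation is the difference in free energy between the transition state and the reactant, the quantity that enters the rate constant.

For that kind I note a barrier of 10.8 kcal/mol in free energy (harmonic, 1 atm) above the reactant at its lowest located minimum at ωB97M-V/def2-TZVP//B3LYP-D3(BJ)/def2-SVP in the gas phase. The low modes get their own treatment in a barrier of 10.6 kcal/mol in free energy (low modes after Grimme, 1 atm) above the reactant at its lowest located minimum at ωB97M-V/def2-TZVP//B3LYP-D3(BJ)/def2-SVP in the gas phase. Then I change the standard state and have a barrier of 10.8 kcal/mol in free energy (harmonic, 1 M) above the reactant at its lowest located minimum at ωB97M-V/def2-TZVP//B3LYP-D3(BJ)/def2-SVP in the gas phase and a barrier of 10.6 kcal/mol in free energy (low modes after Grimme, 1 M) above the reactant at its lowest located minimum at ωB97M-V/def2-TZVP//B3LYP-D3(BJ)/def2-SVP in the gas phase. I run one comparison at the level of the geometry too. There, going from electronic energy to free energy (harmonic, 1 atm) at B3LYP-D3(BJ)/def2-SVP in the gas phase moves the barrier, counted from the reactant at its lowest located minimum, by 0.6 kcal/mol, which counts as about the same.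

That settles the kinds of energy. Next I hold the structures still and swap the method. Keeping the structures of the saddle point and of the minima on both sides as B3LYP-D3(BJ)/def2-SVP gave them, the barrier in electronic energy above the reactant at its lowest located minimum in the gas phase is 7.9 kcal/mol at B3LYP-D3(BJ)/def2-SVP, 7.1 kcal/mol at B3LYP-D3(BJ)/6-31G(d), 12.0 kcal/mol at M06-2X/6-311+G(d,p), 10.9 kcal/mol at M06-2X/6-31G(d) and 10.2 kcal/mol at ωB97M-V/def2-TZVP. I compare each of these with the level of the geometry. One comparison stays with the same functional: in electronic energy in the gas phase, the change from B3LYP-D3(BJ)/def2-SVP to B3LYP-D3(BJ)/6-31G(d)//B3LYP-D3(BJ)/def2-SVP moves the barrier, counted from the reactant at its lowest located minimum, by 0.8 kcal/mol, which counts as about the same. The next two change the functional: in electronic energy in the gas phase, the change from B3LYP-D3(BJ)/def2-SVP to M06-2X/6-31G(d)//B3LYP-D3(BJ)/def2-SVP raises the barrier, counted from the reactant at its lowest located minimum, by 3.0 kcal/mol, and in electronic energy in the gas phase, the change from B3LYP-D3(BJ)/def2-SVP to M06-2X/6-311+G(d,p)//B3LYP-D3(BJ)/def2-SVP raises the barrier, counted from the reactant at its lowest located minimum, by 4.1 kcal/mol.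

The medium comes last. I take the polar solvent with its two continuum treatments: going from the gas phase to a conductor-like polarizable continuum model of acetonitrile at B3LYP-D3(BJ)/def2-SVP, in electronic energy, moves the barrier, counted from the reactant at its lowest located minimum, by 0.4 kcal/mol, which counts as about the same, and going from the gas phase to the SMD (solvation model based on density) continuum model of acetonitrile at B3LYP-D3(BJ)/def2-SVP, in electronic energy, moves the barrier, counted from the reactant at its lowest located minimum, by 0.5 kcal/mol, which counts as about the same. Then I take the other solvent the same way: going from the gas phase to a conductor-like polarizable continuum model of toluene at B3LYP-D3(BJ)/def2-SVP, in electronic energy, moves the barrier, counted from the reactant at its lowest located minimum, by 0.2 kcal/mol, which counts as about the same, and going from the gas phase to the SMD (solvation model based on density) continuum model of toluene at B3LYP-D3(BJ)/def2-SVP, in electronic energy, moves the barrier, counted from the reactant at its lowest located minimum, by 0.7 kcal/mol, which counts as about the same.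

That leaves the far end of the path, the closed ring.

The step has a reaction energy of -18.5 kcal/mol in electronic energy between the minima at the two ends of the path at ωB97M-V/def2-TZVP//B3LYP-D3(BJ)/def2-SVP in the gas phase.

The path shows a reaction energy of -14.7 kcal/mol in electronic energy between the minima at the two ends of the path at B3LYP-D3(BJ)/def2-SVP in the gas phase.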